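`CC(C)Oc1cc[c:3](-[c:6]2[n:7][o:1][c:4](=O)[o:5]2)cn1`

Let us start at the board with what is drawn. C3 is a ring carbon of a pyridine, and the same pyridine carries an isopropoxy group on the carbon next to its ring nitrogen. C3 is bonded to C6 of a five-membered ring, which runs C6, N7, O1, C4, O5 and back to C6. C4 sits between the two ring oxygens and carries a carbonyl oxygen of its own. Here is the step as drawn: `CC(C)Oc1cc[c:3](-[c:6]2[n:7][o:1][c:4](=O)[o:5]2)cn1>>CC(C)Oc1cc[c:3]([N:7]=[C:6]=[O:5])cn1.O=[C:4]=[O:1]`. As drawn, from left to right, this step is a loss of carbon dioxide from a dioxazolone to an isocyanate (the Lossen type).

Reading the two sides against each other, C3-N7 forms, and C3-C6, N7-O1 and C4-O5 break. In the drawing C6-O5 rises to a double bond, and O1-C4 rises to a double bond in the carbon dioxide.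

What should happen? The forecaster reasoned that N7-O1 would be the weakest link and would change first. It reasoned that C4-O5 would give way only in a later phase, with the shift of C3 from C6 to N7. The forecaster pictured one transition state with two stages on the path, ring opening at nitrogen and then loss of carbon dioxide with the migration. The forecaster judged that the transition state should be central, since the step would release much energy and N7-O1 would still have to break substantially. It reasoned that this pyridyl group would migrate somewhat less readily than an electron-rich aryl, and that the barrier would go up slightly.

Now we walk the path from the reactant end. Unless something else is named, an energy here is an electronic energy at B3LYP-D3(BJ)/def2-SVP in the gas phase, and a barrier is counted from the minimum at the reactant end of the path. By bond order is meant the Wiberg bond order in the IAO basis. For N7 and its neighbours, at 2% of the stretch of the path in which the bonds change the electronic energy at B3LYP-D3(BJ)/def2-SVP in the gas phase is 11.9 kcal/mol above the minimum at the reactant end of the path, with C3-N7 at 2.38 Å (bond order 0.02), C3-C6 at 1.49 Å (1.00), N7-O1 at 1.48 Å (0.93), C4-O5 at 1.52 Å (0.82).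

Where does the transition state lie? The transition state lies at 34% of the stretch of the path in which the bonds change. As for its position by bond order, the blind forecast that the transition state would be central holds: the four forming and breaking bonds have made 44% of their change in bond order at the transition state, on average: by that measure (under 40% early, over 60% late) it is central; where it lies on the way, in per cent of the stretch, is another measure.

How high is that saddle? Over the transition state the calculation gives a barrier of 43.8 kcal/mol in electronic energy above the minimum at the reactant end of the path at ωB97M-V/def2-TZVP//B3LYP-D3(BJ)/def2-SVP in the gas phase. The path's own figure is a barrier of 40.8 kcal/mol in electronic energy above the minimum at the reactant end of the path at B3LYP-D3(BJ)/def2-SVP in the gas phase. The blind forecast of 32.0 kcal/mol for the barrier in electronic energy above the minimum at the reactant end of the path at B3LYP-D3(BJ)/def2-SVP in the gas phase came out 8.8 kcal/mol too low.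

Do the bonds change together or one after the other? Along the path N7-O1 changes before C3-N7, and along the path C4-O5 changes before C3-C6. The blind forecast that N7-O1 would change before C4-O5 along the path stays open: the calculation does not settle it. On the shape of the path, the forecast that the path would run in two stages does not hold: along the path the bonds change in one stage.

At C3 we watch N7 on one side and C6 on the other: at 51% of the stretch of the path in which the bonds change the electronic energy at B3LYP-D3(BJ)/def2-SVP in the gas phase is 32.7 kcal/mol above the minimum at the reactant end of the path, with C3-N7 at 1.90 Å (bond order 0.43), C3-C6 at 1.56 Å (0.70), N7-O1 at 2.23 Å (0.07), C4-O5 at 2.29 Å (0.08). The point at 51% of that stretch is not the path's end: its energy stands 77.2 kcal/mol above the minimum at the product end of the path. Overall we have a reaction energy in electronic energy between the minima at the two ends of the path at B3LYP-D3(BJ)/def2-SVP in the gas phase that comes to -44.5 kcal/mol.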